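Look at the board with me: `O=C(c1ccc([C:2]#[N+:5][S-:6])cc1)C(F)(F)F.Cl[C:7]#[CH:1]>>O=C(c1ccc(-[c:2]2[n:5][s:6][cH:1][c:7]2Cl)cc1)C(F)(F)F`. On seeing these structures, the forecaster thought that this step should be strongly exothermic. What would prompt that thought? The forecaster judged the nitrile sulfide to be a high-energy dipole. It also expected the aromatic ring of the product to pay back a great deal.

As drawn, from left to right, this step is a 1,3-dipolar cycloaddition of a nitrile sulfide to an alkyne. Partner A is `O=C(c1ccc([C:2]#[N+:5][S-:6])cc1)C(F)(F)F`, which bears C2, N5 and S6, and partner B is `[CH:1]#[C:7]Cl`, which bears C1 and C7. Read the drawing carefully. The aryl ring carrying the trifluoroacetyl group hangs on C2, and chlorine sits on C7. Two bonds form, C2-C7 and S6-C1. The product carries a five-membered ring with nitrogen and sulfur side by side.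

So what comes of that first thought? The forecaster reasoned that a strongly exothermic step should have a low barrier. It reasoned that the transition state should then sit early on the path, with both forming bonds still long. How long? The forecaster pictured sulfur as a large atom with diffuse orbitals. Such an atom should bond across a long distance. The S6-C1 contact should therefore stay clearly longer than the C2-C7 contact at the transition state.

Now to the calculation, and keep one convention in mind: unless something else is named, an energy here is an electronic energy at ωB97M-V/def2-TZVP on geometries from B3LYP-D3(BJ)/def2-SVP in the gas phase, and a barrier is counted from the separated molecules. You want a real saddle point, and the calculation has one, with a single imaginary frequency of 400i cm-1. The path runs in one stage.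

How high is the climb? Start with what it costs to bring the partners to that saddle point: the 12.6 kcal/mol of electronic energy to distort partner A, the 10.9 kcal/mol of electronic energy to distort partner B and the electronic interaction energy of -14.9 kcal/mol between them add up to the barrier of 8.6 kcal/mol in electronic energy above the separated molecules at B3LYP-D3(BJ)/def2-SVP in the gas phase. A second figure for the same climb is an 11.9 kcal/mol barrier in electronic energy above the separated molecules at ωB97M-V/def2-TZVP//B3LYP-D3(BJ)/def2-SVP in the gas phase. The blind forecast of 11.0 kcal/mol for the barrier in electronic energy above the separated molecules at ωB97M-V/def2-TZVP//B3LYP-D3(BJ)/def2-SVP in the gas phase was 0.9 kcal/mol too low, which counts as a hit.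

What about the geometry? Take the carbon-carbon contact, where the optimised structure has C2-C7 measuring 2.38 Å at the transition state. The forecast of 2.25 Å for C2-C7 was 0.13 Å too short, which counts as a hit. Now the contact to sulfur, with S6-C1 measuring 2.67 Å. The forecast of 2.60 Å for S6-C1 was 0.07 Å too short, which counts as a hit. For scale, set those beside the finished ring, with C2-C7 measuring 1.45 Å at the product end of the path and S6-C1 measuring 1.72 Å.

Lengths alone leave you asking how much bonding is there, so we turn to electrons. The bond orders are of Wiberg's kind, in the IAO basis and the charges are IAO charges, at B3LYP-D3(BJ)/def2-SVP. The new contacts carry a C2-C7 bond order of 0.21 at the transition state and an S6-C1 bond order of 0.25. The old multiple bonds show a C2-N5 bond order of 2.17 and a C7-C1 bond order of 2.56. And where has the charge gone? Partner A has given up 0.08 e of charge at the transition state, and partner B has taken up 0.08 e of charge at the transition state.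

Last question: where on the path does this structure stand? C2-C7 stands at 18% of its change in bond order at the transition state, and S6-C1 stands at 21% of its change in bond order. The two forming bonds share a synchronicity of 0.92 at the transition state. On average the two forming bonds stand at 19% of their change in bond order at the transition state. The blind forecast that the transition state would be early holds: this is an early transition state.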